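`CC[N+:5](=[CH2:6])[O-:4].FC(F)[C:2]#[CH:3]`

Bonds to make, by label, are C6-C3 and O4-C2, in this step: `CC[N+:5](=[CH2:6])[O-:4].FC(F)[C:2]#[CH:3]>>CC[N:5]1[CH2:6][CH:3]=[C:2](C(F)F)[O:4]1`.

The step drawn here, read from left to right, is a 1,3-dipolar cycloaddition of a nitrone to an alkyne.

The nitrone has a three-atom chain: methylene carbon C6, nitrogen N5, oxygen O4. N5 bears the ethyl group and the formal plus charge, and it is double-bonded to C6 and single-bonded to O4, which bears the formal minus charge. The alkyne is a terminal one: C3 carries one hydrogen, C2 carries the difluoromethyl group, and a triple bond joins them. On the product side stands one molecule, `CC[N:5]1[CH2:6][CH:3]=[C:2](C(F)F)[O:4]1`, a neutral five-membered ring with the atom sequence N5, C6, C3, C2, O4. C6-C3 is a new bond between the methylene end of the nitrone and the hydrogen-bearing alkyne carbon. O4-C2 is a new bond between the nitrone oxygen and the alkyne carbon that bears the difluoromethyl group. No pair of atoms bonded on the left stands apart on the right. C6-N5 drops to a single bond. C3-C2 drops to a double bond, the one double bond of the ring.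

Reaction energies are differences between the separate, relaxed molecules of the two sides; the energies are electronic, in the gas phase; one set of geometries, optimised at B3LYP-D3(BJ)/def2-SVP, serves both levels.

This step's reaction energy is -53.9 kcal/mol at B3LYP-D3(BJ)/def2-SVP and -45.5 kcal/mol at B3LYP-D3(BJ)/def2-TZVP, a shift of +8.4 kcal/mol.

Among the 416 steps counted for this class, shifts run from +6.4 kcal/mol to +8.9 kcal/mol in eight cases of ten, with a median of +7.6 kcal/mol; among those counted, this step lies inside that span.

As to a further step of the class, the class's rule gives that step's reaction energy at B3LYP-D3(BJ)/def2-TZVP as the one at B3LYP-D3(BJ)/def2-SVP plus 7.6 kcal/mol, with a margin of 1.3 kcal/mol, as far as that span reaches from the median; what the margin covers is the shift's spread among the counted steps, not the error of either level.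

Applied to this step, the rule turns -53.9 kcal/mol into -46.3 kcal/mol (plus 7.6 kcal/mol), where B3LYP-D3(BJ)/def2-TZVP gives -45.5 kcal/mol; the two values lie 0.8 kcal/mol apart, inside the margin.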